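At the reactant end of the path, before any bond has started to change, all the atoms lie in one molecule. The reaction as drawn is `O=[S@:2]1[CH2:8][CH:6]=[CH:5][C@@H:9](c2ncco2)[O:1]1>>O=[S:2]=[O:1].c1coc(/[CH:9]=[CH:5]\[CH:6]=[CH2:8])n1`. As drawn, from left to right, this step is a retro-hetero-Diels-Alder loss of sulfur dioxide from a sultine to a diene. The reactant, `O=[S@:2]1[CH2:8][CH:6]=[CH:5][C@@H:9](c2ncco2)[O:1]1`, is a six-membered ring made up of S2, C8, C6, C5, C9 and O1. S2 is bonded to O1 and C8 within the ring, and it carries one further oxygen outside the ring, drawn with a double bond. C8 is a methylene group between S2 and C6. C6 and C5 are the two carbons of the ring's one carbon-carbon double bond, and each of them bears one hydrogen. C5 is joined to C9, which closes the ring through O1. C9 bears one hydrogen and an oxazole ring, attached through the oxazole carbon that stands between that ring's nitrogen and its oxygen. C8, C6 and C5 carry hydrogens alone, so the oxazole ring is the one carbon substituent on the six-membered ring, and it stands directly on a reacting atom. S2 and C9 are both drawn as stereocentres in the reactant.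

Two bonds break as drawn: C8-S2, between the methylene carbon and sulfur, and C9-O1, between the oxazole-bearing carbon and the ring oxygen. With both of them broken, S2 stays bonded to O1 and to the oxygen outside the ring, and these three atoms leave as sulfur dioxide, `O=[S:2]=[O:1]`. O1-S2 rises to a double bond in that molecule. The four carbons C8, C6, C5 and C9 remain as an open chain, the diene `c1coc(/[CH:9]=[CH:5]\[CH:6]=[CH2:8])n1`. C8-C6 rises to a double bond, C5-C9 rises to a double bond, and C6-C5 drops to a single bond. C8 is now a terminal methylene group, and C9 is the other end of the diene, still bearing its hydrogen and the oxazole ring, which is drawn unchanged. The C5-C9 double bond is drawn with C6 and the oxazole ring on the same side. At the saddle point the reacting atoms form a ring of six atoms, and the shape is exo.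

Energies are electronic, at B3LYP-D3(BJ)/def2-SVP in the gas phase, counted from the minimum at the reactant end of the path; how far a bond has come means the share made of its change in Wiberg bond order between the path's two ends. 16.4 kcal/mol up to the saddle point, -0.5 kcal/mol from end to end of the path. The saddle point has C8-S2 at 2.20 Å (bond order 0.49) and C9-O1 at 1.99 Å (bond order 0.37). There the two breaking bonds have come 50% of their way on the mean; in its class, 276 steps computed alike, the median is 55% and eight of ten lie between 53% and 57%: this step lies under the lower end of that span. Of these steps the half with a reaction energy of +7.3 kcal/mol or under has its saddle points at a median of 54%, the other half at 56%: in this class the bonds have come less far at the saddle points of the less uphill steps; this step is of the less uphill half. Three classes computed alike, in the order of their median reaction energies, each with that median and with the median of how far the bonds have come at its saddle points: an addition of a singlet carbene to an alkyne (a cyclopropene forms), 207 steps: -55.8 kcal/mol, 27%; a cycloreversion of a primary ozonide to a carbonyl oxide and a carbonyl compound, 32 steps: -10.1 kcal/mol, 54%; this step's class, 276 steps: +7.3 kcal/mol, 55%. A next step of this step's class has 2 points to allow for around the class's median: eight of ten or more of its steps keep within that; less far the less uphill that next step is.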